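How far along its path does the saddle point of this step lie, and does the step go with the other steps of its class? As drawn in `N#C[C:7]1=[C:3](C#N)[C@H:11]2[CH2:10][CH2:8][C@@H:6]1[CH:4]=[C:1]2c1ccccc1>>N#C[c:7]1[c:3](C#N)[cH:11][c:1](-c2ccccc2)[cH:4][cH:6]1.[CH2:10]=[CH2:8]`, a cyano group sits on C3 and another on C7, a phenyl group sits on C1, one hydrogen sits on each of C11, C6 and C4, and C10 and C8 are methylene carbons. As drawn, from left to right, this step is a retro-Diels-Alder loss of an alkene from a bicyclooctadiene to an arene. The reactant `N#C[C:3]1=[C:7](C#N)[C@H:6]2[CH:4]=[C:1](c3ccccc3)[C@@H:11]1[CH2:10][CH2:8]2` has two bridgehead carbons, C11 and C6, and three bridges join them. One bridge runs through C3 and C7, which are double-bonded to each other and carry the two cyano groups. A second runs through C1 and C4, also double-bonded to each other, with the phenyl group on C1. The third runs through the methylene carbons C10 and C8, joined by a single bond. Around C11 stand the cyano-bearing C3, the phenyl-bearing C1 and the methylene carbon C10. Around C6 stand the cyano-bearing C7, the hydrogen-bearing C4 and the methylene carbon C8. Two bonds break, C11-C10 and C6-C8, one at each bridgehead. No bond forms between atoms that were apart in the reactant. The methylene pair leaves as the alkene `[CH2:10]=[CH2:8]`, in which C8-C10 rises to a double bond. The carbons C11, C3, C7, C6, C4 and C1 stay bonded in a ring of six and end as the arene `N#C[c:7]1[cH:6][cH:4][c:1](-c2ccccc2)[cH:11][c:3]1C#N`. In that arene C11, C4 and C6 each carry one hydrogen, C1 carries the phenyl group, and C3 and C7 carry the cyano groups on neighbouring ring carbons. In the ring, C11-C3, C11-C1, C7-C6 and C6-C4, each a single bond in the reactant, gain double-bond character. C3-C7 and C4-C1, the two double bonds of the reactant's ring, become ring bonds of the arene. At B3LYP-D3(BJ)/def2-SVP in the gas phase: electronic energies, counted from the minimum at the reactant end of the path; a bond's progress is the share made of its change in Wiberg bond order between the path's two ends. The step has a barrier of 30.8 kcal/mol and a reaction energy of -0.2 kcal/mol. At the saddle point C11-C10 measures 2.10 Å (bond order 0.47) and C6-C8 measures 2.13 Å (bond order 0.44). The 43 steps of its class, computed alike, have a median of 50% for how far the two breaking bonds have come at the saddle point, and eight of ten lie between 49% and 50%; here it is 52% on the mean: this step lies over the upper end of that span. Halved at the median of their reaction energies, -10.3 kcal/mol, these steps show a median of 49% at the saddle points of the more downhill half and of 50% in the other half: within a point of each other: in this class the two halves do not part; this step is of the less downhill half. Beside two other classes computed alike, from the most downhill on, each with its median reaction energy and the median of how far the bonds have come at its saddle points: 120 steps of the kind an epoxidation of an alkene by a peracid (the Prilezhaev reaction): -52.6 kcal/mol, 28%; this step's own class, 43 steps: -10.3 kcal/mol, 50%; 210 steps of the kind a Diels-Alder reaction of an azine with an alkene: -7.0 kcal/mol, 42%. Within one point of the median of this step's class: there lie eight of ten or more of its steps, and so much a next step of the class has to allow for. On the same geometries the more reliable ωB97M-V/def2-TZVP gives this step a barrier of 36.6 kcal/mol and a reaction energy of +3.1 kcal/mol. In electronic energy the step is therefore uphill, not downhill. At ωB97M-V/def2-TZVP the median reaction energy for this step's class would be about -5 kcal/mol in place of -10.3 kcal/mol. At ωB97M-V/def2-TZVP the median reaction energy for the Diels-Alder reaction of an azine with an alkene would be about -13 kcal/mol in place of -7.0 kcal/mol.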